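In `COC[Si:6](C)(C)[CH2:9][C:5]#[N:3]>>COC[Si:6](C)(C)[N:3]=[C:5]=[CH2:9]`, the silicon Si6 carries two methyl groups, a methoxymethyl group and the methylene carbon C9, and C9 is joined through C5 to the nitrogen N3 of the cyano group. On the product side the same silicon is bonded to N3, with its two methyl groups and its methoxymethyl group still in place, and C9 is a methylene end attached to C5. Si6-N3 forms and Si6-C9 breaks. C9-C5 rises to a double bond, and C5-N3 is drawn as a double bond on the product side. The step drawn here, read from left to right, is a 1,3 shift of silicon from carbon to nitrogen in alpha-silyl nitriles.

How high is the saddle point between these two structures? And how far does that number move from one kind of energy to the next? For the values in this paragraph, unless something else is named, an energy here is an electronic energy at ωB97M-V/def2-TZVP on geometries from B3LYP-D3(BJ)/def2-SVP in the gas phase and a barrier is counted from the reactant at its lowest located minimum. The starting point is the bare electronic energy, and here the step has a barrier that comes to 50.9 kcal/mol above the reactant at its lowest located minimum, in electronic energy at ωB97M-V/def2-TZVP//B3LYP-D3(BJ)/def2-SVP in the gas phase.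

The zero-point term comes next, and the step now shows a barrier that comes to 49.6 kcal/mol above the reactant at its lowest located minimum, in electronic energy with zero-point energy at ωB97M-V/def2-TZVP//B3LYP-D3(BJ)/def2-SVP in the gas phase. Seen at the geometry level, going from electronic energy to electronic energy with zero-point energy at B3LYP-D3(BJ)/def2-SVP in the gas phase lowers the barrier, counted from the reactant at its lowest located minimum, by 1.3 kcal/mol. Thermal terms lead on to a barrier that comes to 49.2 kcal/mol above the reactant at its lowest located minimum, in enthalpy at ωB97M-V/def2-TZVP//B3LYP-D3(BJ)/def2-SVP in the gas phase. The corresponding shift is also available at the geometry level: going from electronic energy to enthalpy at B3LYP-D3(BJ)/def2-SVP in the gas phase lowers the barrier, counted from the reactant at its lowest located minimum, by 1.7 kcal/mol.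

Free energy is the next kind on the list, and it yields a barrier that comes to 50.6 kcal/mol above the reactant at its lowest located minimum, in free energy (harmonic, 1 atm) at ωB97M-V/def2-TZVP//B3LYP-D3(BJ)/def2-SVP in the gas phase. Going from electronic energy to free energy (harmonic, 1 atm) at B3LYP-D3(BJ)/def2-SVP in the gas phase moves the barrier, counted from the reactant at its lowest located minimum, by 0.3 kcal/mol: the two values count as about the same. The treatment of low modes then enters, and it brings a barrier that comes to 50.3 kcal/mol above the reactant at its lowest located minimum, in free energy (low modes after Grimme, 1 atm) at ωB97M-V/def2-TZVP//B3LYP-D3(BJ)/def2-SVP in the gas phase. Going from electronic energy to free energy (low modes after Grimme, 1 atm) at B3LYP-D3(BJ)/def2-SVP in the gas phase moves the barrier, counted from the reactant at its lowest located minimum, by 0.6 kcal/mol: the two values count as about the same.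

One choice remains. The standard state of a free energy names the reference amount of each species, a fixed pressure for a gas or a fixed concentration for a dissolved species, to which that free energy refers. A change of this reference brings a barrier that comes to 50.6 kcal/mol above the reactant at its lowest located minimum, in free energy (harmonic, 1 M) at ωB97M-V/def2-TZVP//B3LYP-D3(BJ)/def2-SVP in the gas phase. Combined with the low-mode treatment, it brings a barrier that comes to 50.3 kcal/mol above the reactant at its lowest located minimum, in free energy (low modes after Grimme, 1 M) at ωB97M-V/def2-TZVP//B3LYP-D3(BJ)/def2-SVP in the gas phase.

Where does the step lead? The geometry level has a 7.4 kcal/mol reaction energy between the minima at the two ends of the path, in electronic energy at B3LYP-D3(BJ)/def2-SVP in the gas phase. The step shows a 9.0 kcal/mol reaction energy between the minima at the two ends of the path, in electronic energy at ωB97M-V/def2-TZVP//B3LYP-D3(BJ)/def2-SVP in the gas phase.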